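I start with what is drawn. The diene `[CH2:1]=[CH:4][C:5](=[CH2:6])S(C)(=O)=O` carries a methylsulfonyl group on C5. C5 is bonded to C4 and to the methylene end C6, and C4 is bonded in turn to the methylene end C1. The dienophile `N#C/[CH:7]=[CH:3]\C#N` has its double bond between C7 and C3, and each of these carbons bears one cyano group. The two cyano groups are drawn cis.

What has to happen? I join the ends. C1-C7 forms. C6-C3 forms. That makes two new bonds and one new ring. I count the ring in the product: C1, C4, C5, C6, C3, C7. Six atoms. C4-C5 rises to a double bond. C1-C4, C5-C6 and C7-C3 each drop to a single bond.

The two paths share all of these bonds. They differ by name. The endo path ends in `CS(=O)(=O)C1=CC[C@H](C#N)[C@H](C#N)C1`. The exo path ends in `CS(=O)(=O)C1=CC[C@@H](C#N)[C@@H](C#N)C1`. These two products are mirror images, and the hand drawn is arbitrary: each path gives both enantiomers.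

Now a blind forecast from the structures alone. The forecaster reasoned that the cyano groups on the endo path could overlap weakly with the pi system of the diene. It expected an attractive contact between the nitrile nitrogens and the diene hydrogens. It thought that the exo path would lack this contact. The forecaster expected that the endo path would have the lower barrier.

Energies are given in electronic energy at ωB97M-V/def2-TZVP//B3LYP-D3(BJ)/def2-SVP in the gas phase, unless something else is named, and a barrier is counted from the separated molecules. On the two barriers: the blind forecast that the endo path would have the lower barrier does not hold: the barrier in electronic energy above the separated molecules at ωB97M-V/def2-TZVP//B3LYP-D3(BJ)/def2-SVP in the gas phase on the exo path, 15.4 kcal/mol, and that on the endo path, 15.5 kcal/mol, are about the same.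

Next I go to the transition states. On both paths the reacting atoms form a ring of six atoms. I take the exo path. There, C6-C3 at the exo transition state, 2.20 Å, is shorter than C1-C7, 2.31 Å. I turn to the endo path. Here, C1-C7 at the endo transition state, 2.24 Å, is shorter than C6-C3, 2.29 Å.

How far have these bonds come? I need a yardstick for that: by bond order is meant the Wiberg bond order in the IAO basis, at B3LYP-D3(BJ)/def2-SVP. For the endo pair, at the endo transition state, C1-C7 and C6-C3 are about equally far along. Across the two paths, the two paths are about the same in the share of its change in bond order that C1-C7 has made and the share of its change in bond order that C6-C3 has made, all at the transition state. And the position along the path? The transition state is early in both paths.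

Do the barriers separate the paths? The barrier in electronic energy above the separated molecules at ωB97M-V/def2-TZVP//B3LYP-D3(BJ)/def2-SVP in the gas phase of the endo path and that of the exo path lie 0.1 kcal/mol apart, which counts as about the same. My verdict on the fork is short: the exo path and the endo path lie too close to name a winner.

Now I set the two saddle points side by side, one bond at a time. C1-C7 at the exo transition state, 2.31 Å, is longer than that bond at the endo transition state, 2.24 Å. C6-C3 at the exo transition state, 2.20 Å, is shorter than that bond at the endo transition state, 2.29 Å.

I look at the far end of the reaction, the two products. The reaction energy in electronic energy between the separate, relaxed molecules of the two sides at ωB97M-V/def2-TZVP//B3LYP-D3(BJ)/def2-SVP in the gas phase on the exo path, -52.0 kcal/mol, and that on the endo path, -51.9 kcal/mol, are about the same. The small gap between these enantiomers can only come from the conformers computed.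

One comparison remains, and I take it at the level of the geometry. The barrier in electronic energy above the separated molecules at B3LYP-D3(BJ)/def2-SVP in the gas phase on the exo path, 9.2 kcal/mol, and that on the endo path, 9.2 kcal/mol, are about the same.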